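Problem. Take the rearrangement `N[C:4](=O)[C:5](=O)/[C:9](N)=[CH:1]/O>>N[C:4](=O)[C@@H:1](O)[C:9](N)=[C:5]=O`. Unless something else is named, an energy here is an electronic energy at B3LYP-D3/TZVP in the gas phase, and a barrier is counted from the reactant as the data set optimised it on its own. The energies are the RGD1 data set's own, at B3LYP-D3/TZVP; the set assigned the saddle point to this reaction with a trained classifier and reports no path followed from it at a DFT level; bond orders and charges are ours, at B3LYP-D3(BJ)/def2-SVP on the data set's geometries. How high is the barrier, and what are the C4-C1 and C5-C4 distances at the transition state?

Solution, kept for my own later reading. I begin by reading the reactant as drawn. C4 is the carbon of the primary amide group. It is bonded to C5, a ketone carbon. C5 is bonded to C9, which carries an amino group, and C9 is double-bonded to C1, which carries a hydroxyl group and one hydrogen. The chain therefore reads C4, C5, C9, C1.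

Now the product. The amide carbon C4 sits on C1, which has become a stereocentre with four different neighbours. C5 keeps its oxygen and is double-bonded to C9, so C5 is now the middle carbon of a ketene unit. Setting the two drawings side by side gives the bond list. C4-C1 forms. C5-C4 breaks. C5-C9 rises to a double bond. C9-C1 drops to a single bond. The whole amide group changes its place of attachment, and no hydrogen changes its partner.

What shape does the saddle point have? C4 has to be in contact with both C5 and C1, and these two are held by C9 between them, so the reacting atoms C4, C5, C9 and C1 make a ring of four atoms.

How long are the two bonds to C4 at that point? The calculation gives 2.06 Å for C4-C1 and 2.05 Å for C5-C4 at the transition state.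

How far has each bond come in bond order? A word on terms: by bond order is meant the Wiberg bond order in the IAO basis, by charge the IAO charge, at B3LYP-D3(BJ)/def2-SVP on the data set's geometries. On the two bonds to C4: C4-C1 stands at 43% of its change in bond order at the transition state, and C5-C4 stands at 62% of its change in bond order. The two backbone bonds show a C5-C9 bond order of 1.37 and a C9-C1 bond order of 1.16. Where does that place the saddle point between the two sides? On the average, the two forming and breaking bonds have made 53% of their change in bond order on average, and this is a central transition state.

How high is the climb for moving a carbon group across a four-membered ring? The calculation gives a 71.7 kcal/mol barrier in electronic energy at B3LYP-D3/TZVP in the gas phase (above the reactant as the data set optimised it on its own).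

How do the two sides compare in energy? The calculation gives a reaction energy of 16.5 kcal/mol in electronic energy at B3LYP-D3/TZVP in the gas phase (between the molecules of the two sides, each as the data set optimised it on its own).

And the way back, ketene to ketone? For that direction the calculation gives a 55.2 kcal/mol reverse barrier in electronic energy at B3LYP-D3/TZVP in the gas phase (above the product as the data set optimised it on its own).

The answer: a barrier of 71.7 kcal/mol in electronic energy at B3LYP-D3/TZVP in the gas phase (above the reactant as the data set optimised it on its own); C4-C1 at 2.06 Å and C5-C4 at 2.05 Å at the transition state.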